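Start with the two molecules on the left and what sits at their reacting atoms, and keep the drawing in front of you: `C[C:2]#[CH:5].FC(F)(F)c1cccc([S:1][OH:3])c1>>C/[CH:2]=[CH:5]/[S@:1](c1cccc(C(F)(F)F)c1)=[O:3]`. As drawn, from left to right, this step is a syn addition of a sulfenic acid to an alkyne over five centres, giving the vinyl sulfoxide.

Take the alkyne, `[CH:5]#[C:2]C`, which is propyne. What does each end of its triple bond carry? C2 bears the methyl group, and C5 is the terminal carbon with its own hydrogen. Now turn to the partner, `[OH:3][S:1]c1cccc(C(F)(F)F)c1`. What is attached to its sulfur? S1 carries an aromatic ring on one side and O3 on the other, and O3 bears the hydrogen H3. On that ring, a trifluoromethyl group stands meta to S1.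

Now count the changes with me. How many bonds form? Two: C2-H3 and C5-S1. How many break? One: O3-H3. And what does the drawing show for the bonds between the reacting atoms that remain? C2-C5 is a triple bond on the left and a double bond on the right. Sulfur and oxygen share a single bond on the left and a double bond on the right.

What does each reacting atom bear in the product, `C/[CH:2]=[CH:5]/[S@@:1](=[O:3])c1cccc(C(F)(F)F)c1`? C2 now holds the former H3 beside its methyl group, and C5 holds S1 beside its hydrogen. S1 bears the aromatic ring and the doubly bonded O3. As drawn, the methyl group and sulfur stand trans across the carbon-carbon double bond.

The two barriers told here count from the separated molecules; in this class two molecules meet at the saddle point; all at B3LYP-D3(BJ)/def2-SVP, geometries and harmonic frequencies too, as ideal gases at 298.15 K and 1 atm each. Three terms lead from the electronic barrier to the free energy of activation: zero-point energy, thermal enthalpy, and minus the temperature times the entropy, each as a change. This step's barrier is 11.7 kcal/mol in electronic energy and 21.1 kcal/mol in free energy: a correction of +9.4 kcal/mol. By itself the entropy term is +11.4 kcal/mol: two molecules that moved freely are one unit at the saddle point, and that motion is now vibration. The median of the corrections over 338 counted steps of this class is +10.7 kcal/mol; between +9.4 kcal/mol and +12.2 kcal/mol lie four of five; the step told here lies at the lower end of that range. A margin of 1.5 kcal/mol around the electronic barrier plus 10.7 kcal/mol took in at least four in five of these steps: keep it for a further step. 11.7 kcal/mol plus 10.7 kcal/mol makes 22.4 kcal/mol; computed: 21.1 kcal/mol; the gap, 1.3 kcal/mol, lies inside the margin.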